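`C[Si](C)(C)O[C:2](C)(C)[C:6](=O)[N:7]=[N+:5]=[N-:1]>>C[Si](C)(C)O[C:2](C)(C)[N:7]=[C:6]=O.[N:5]#[N:1]`

`CC(C)C[C:2](C)(C)[C:6](=O)[N:7]=[N+:5]=[N-:1]>>CC(C)C[C:2](C)(C)[N:7]=[C:6]=O.[N:5]#[N:1]`

The pair shown is made of two reactions of a single class: from left to right as drawn, a Curtius rearrangement each time.

One group separates the two structures: C2 carries a trimethylsiloxy group, bound through its oxygen, in the trimethylsiloxy member, and an isobutyl group, bound through its methylene carbon, in the isobutyl member. On the left-hand side of each reaction stands a single molecule, an acyl azide, in which C2 is bonded to the carbonyl carbon C6, and C6 to the azide chain N7, N5, N1. On the right-hand side stand two molecules: an isocyanate, and dinitrogen made up of N5 and N1. The bond changes are the same for both reactions. The right-hand side has a new bond, C2-N7, absent from the left-hand side. Gone from the right-hand side are C2-C6 and N7-N5. C6-N7 rises to a double bond, and N5-N1, drawn double on the left-hand side, is triple on the right-hand side. The changed group stands directly on C2, one of the atoms whose bonds change, on both sides of each reaction. On the left-hand side C2 joins it to C6, on the right-hand side to N7.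

Only the level changes; the reaction energies stay electronic and in the gas phase; reaction energies are ranked with their signs, the more negative being the lower, and not ranked at 1.0 kcal/mol or less apart; a reaction energy is, for both members, the difference between the separate, relaxed molecules of the two sides, left-hand side subtracted from right-hand side; the four numbers rest on the structures optimised at B3LYP-D3(BJ)/def2-SVP.

The reaction energies at B3LYP-D3(BJ)/def2-SVP are -48.6 kcal/mol (the trimethylsiloxy member) and -44.9 kcal/mol (the isobutyl member): the trimethylsiloxy member is lower in reaction energy by 3.7 kcal/mol.

At ωB97M-V/def2-TZVP the trimethylsiloxy member shows a reaction energy of -58.6 kcal/mol, the isobutyl member one of -54.3 kcal/mol; the difference comes to 4.3 kcal/mol, and the lower value belongs to the trimethylsiloxy member.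

The difference, the isobutyl member's reaction energy less the trimethylsiloxy member's, is itself a reaction energy: that of a formal exchange, the isobutyl member's reaction run forwards and the trimethylsiloxy member's run backwards.

From B3LYP-D3(BJ)/def2-SVP to ωB97M-V/def2-TZVP, -10.0 kcal/mol is the shift of the trimethylsiloxy member's reaction energy and -9.4 kcal/mol that of the isobutyl member's: the difference goes from +3.7 kcal/mol to +4.3 kcal/mol, a change of 0.6 kcal/mol.

From 203 reactions of this class 297 pairs were formed and counted: by size, reaction energies shift by 9.1 kcal/mol in the median and differences change by 0.2 kcal/mol; eight in ten differences change by no more than 0.5 kcal/mol; of 148 pairs with a lower member at B3LYP-D3(BJ)/def2-SVP, that member is still the lower at ωB97M-V/def2-TZVP in 135, the other one in none, and the call is too close in 13; this pair is part of that count.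

For a pair of the class that was not counted, the difference at B3LYP-D3(BJ)/def2-SVP is kept as the estimate at ωB97M-V/def2-TZVP, with 0.5 kcal/mol either way covering eight cases out of ten; of the 148 ranked pairs the ranking survives in 135; for a single reaction energy the median shift is 9.1 kcal/mol, two times the difference's 0.2 kcal/mol or more; the accuracy of either level is not what these counts test.

For this pair the rule is off by 0.6 kcal/mol, a miss outside the 0.5 kcal/mol that covers eight pairs in ten; the trimethylsiloxy member stays the lower member, at B3LYP-D3(BJ)/def2-SVP and at ωB97M-V/def2-TZVP.

How often such an estimate holds was counted on some computed cases of the class; for further cases it may hold less often.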